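The question is which bonds must be made and which broken in `CC[N+:5](=[CH2:4])[O-:1].CC[C:2]#[C:6]C(C)=O>>CC[N:5]1[CH2:4][C:2](CC)=[C:6](C(C)=O)[O:1]1`, and what barrier the calculation gives for this step.

The step drawn here, read from left to right, is a 1,3-dipolar cycloaddition of a nitrone to an alkyne.

Two bonds have to form, C4-C2 and O1-C6, and no bond breaks as drawn. C4-N5 drops to a single bond, and C2-C6, triple in the alkyne, ends as a double bond. The nitrone `[CH2:4]=[N+:5]([O-:1])CC` carries an ethyl group on N5, which holds a formal positive charge. O1, singly bonded to N5, holds the formal negative charge, and C4 is a methylene end, doubly bonded to N5. The alkyne `CC[C:2]#[C:6]C(C)=O` is unsymmetrical: C2 bears an ethyl group and C6 an acetyl group. The new bonds pair the methylene end C4 with the ethyl-bearing C2, and O1 with the acetyl-bearing C6. The product `CC[N:5]1[CH2:4][C:2](CC)=[C:6](C(C)=O)[O:1]1` is a ring of five atoms, in the order N5, C4, C2, C6, O1. N5 and O1 carry no formal charge in it.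

Barriers are heights above the separated molecules; a solvent model enters by single points alone, on the geometries optimised in the gas phase; the barriers told here are electronic energies, all at B3LYP-D3(BJ)/def2-SVP. From the gas phase to a conductor-like polarizable continuum model of acetonitrile this step's barrier goes from 3.2 kcal/mol to 5.7 kcal/mol, a shift of +2.5 kcal/mol with the change of medium. Among the steps counted for the class, 473 in all, the median shift of the barrier is +3.8 kcal/mol; eight of ten lie between +2.3 kcal/mol and +5.1 kcal/mol; this step is one of the counted; it lies within that span. With a further step of the class in view, add 3.8 kcal/mol to the value in the gas phase, and the result estimates that step's barrier in the conductor-like model of acetonitrile, in most cases within 1.5 kcal/mol (so far does the span reach from its median); such a margin leaves the continuum model's own error aside. Worked through for this step, 3.2 kcal/mol plus 3.8 kcal/mol equals 7.0 kcal/mol, beside 5.7 kcal/mol computed in the conductor-like model of acetonitrile; the two lie 1.3 kcal/mol apart, inside the margin; without the 3.8 kcal/mol of the rule the gap is 2.5 kcal/mol.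

How often such an estimate holds was counted on some computed cases of the class; for further cases it may hold less often.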